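`COC(=O)[N-:8]/[N+:5](C)=[N:3]/C.c1coc([C:9]#[CH:7])n1`

Between which atoms do the bonds change in this step, and what stands at those atoms on each side? The ring of atoms in which the bonds change holds five atoms, N3, N5, N8, C9 and C7, and the reaction as drawn is `COC(=O)[N-:8]/[N+:5](C)=[N:3]/C.c1coc([C:9]#[CH:7])n1>>COC(=O)[N:8]1[N:5](C)[N:3](C)[CH:7]=[C:9]1c1ncco1`. As drawn, from left to right, this step is a 1,3-dipolar cycloaddition of an azimine to an alkyne. The azimine `C/[N:3]=[N+:5](\C)[N-:8]C(=O)OC` is an open chain of three nitrogens, N8, N5 and N3, with a formal negative charge on N8, a formal positive charge on the central N5, and a double bond between N3 and N5. A methyl group stands on N3, another on N5, and a methoxycarbonyl group on N8. The alkyne `[CH:7]#[C:9]c1ncco1` is terminal: its triple bond C7-C9 ends in a hydrogen at C7, and C9 is joined to an oxazole ring at the ring carbon between oxygen and nitrogen. The product `COC(=O)[N:8]1[C:9](c2ncco2)=[CH:7][N:3](C)[N:5]1C` is one molecule with a five-membered ring of three nitrogens and two carbons. Two bonds form. The new bond N3-C7 joins the methyl-bearing end of the chain to the hydrogen-bearing alkyne carbon, and the new bond N8-C9 joins the methoxycarbonyl-bearing end to the oxazole-bearing alkyne carbon. N3-N5 drops to a single bond. C7-C9 is a double bond in the product. The drawing of the product carries no formal charge on N5 or N8. The level is B3LYP-D3(BJ)/def2-SVP in the gas phase, for geometries and harmonic frequencies too; both reaction energies are taken between the separate, relaxed molecules of the two sides, the reactant side's energy being taken off the product side's; in this class two molecules become one; each species counts as an ideal gas at 1 atm, 298.15 K. This step has an electronic reaction energy of -66.4 kcal/mol; in free energy it stands at -48.5 kcal/mol: a correction of +17.9 kcal/mol. The entropy term alone comes to +14.7 kcal/mol: the product is one molecule where two moved and turned freely, and that motion is now vibration; the rest of the correction, +3.2 kcal/mol, is zero-point energy and thermal enthalpy. Taking every class together, over 22,021 computed steps in which two molecules become one, none larger than 28 non-hydrogen atoms, the median correction is +18.1 kcal/mol, four in five from +16.1 kcal/mol to +19.7 kcal/mol; for a step whose class is not counted, that gives: electronic reaction energy plus 18.1 kcal/mol, margin 2.0 kcal/mol. That margin comes from the classes counted, most of them cycloadditions, and does not hold for every class: many steps that join two molecules add only about 15 kcal/mol. +17.3 kcal/mol is the median correction of 413 counted steps of this one class; four in five of them lie from +15.5 kcal/mol to +18.9 kcal/mol; this step's own correction lies inside that range. The class's rule gives a further step's reaction energy in free energy as its electronic reaction energy plus 17.3 kcal/mol, give or take 1.8 kcal/mol (how far that range reaches from its median); such a margin covers the correction alone and says nothing of how accurate either reaction energy is. For this step the coarser estimate is -48.3 kcal/mol, the computed value -48.5 kcal/mol: 0.2 kcal/mol away, inside the coarser rule's margin of 2.0 kcal/mol. By the class's rule the estimate is -66.4 kcal/mol plus 17.3 kcal/mol, or -49.1 kcal/mol: a gap of 0.6 kcal/mol to the computed -48.5 kcal/mol, inside that rule's margin of 1.8 kcal/mol; of the two the rule by the count of molecules lands nearer.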